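How far apart do two kinds of calculation place the barrier of this step, and what allowance belongs on a next step of its class?

Let us begin with the groups at the reacting atoms, which the reaction as drawn lays out: `C/[N+:8]([CH2-:3])=[CH:2]\C#N.C/[CH:9]=[CH:6]/C#N>>C[N:8]1[CH2:3][C@H:9](C)[C@@H:6](C#N)[C@@H:2]1C#N`. As drawn, from left to right, this step is a 1,3-dipolar cycloaddition of an azomethine ylide to an alkene.

The azomethine ylide is the molecule on the left, and its chain of three atoms runs C3, N8, C2. C3 is a methylene end, bearing two hydrogens and the formal negative charge. N8, in the middle, bears a methyl group and the formal positive charge, and it is drawn with a double bond to C2. C2 bears one hydrogen and a cyano group. The alkene is the molecule on the right, and its two reacting atoms are C6 and C9. C6 bears one hydrogen and a cyano group, while C9 bears one hydrogen and a methyl group.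

Now take the bonds. Each partner brings one carbon with a cyano group on it, and these two carbons join: C2-C6 forms. The methylene end C3 meets C9, the carbon with the methyl group, and C3-C9 is the other new bond. Between the two alkene carbons, C6-C9 drops to a single bond.

The product is a five-membered ring of four carbons and one nitrogen. In it, N8 carries three single bonds and neither end of the old chain carries a charge, the two cyano groups stand on the neighbouring ring atoms C2 and C6, and C2, C6 and C9 are stereocentres. The transition state of this step has the exo shape.

Counted from the complex of the two partners: electronic energies, gas phase, geometries from B3LYP-D3(BJ)/def2-SVP throughout. At B3LYP-D3(BJ)/def2-SVP the saddle point lies 3.5 kcal/mol below the separated molecules and above the complex to which they first bind, 7.2 kcal/mol below them: the barriers here count from that complex. Keep basis-set superposition in mind: with a double-zeta basis, partners that sit close use each other's basis functions, so the complex and the saddle point both come out a few kcal/mol too low relative to the separated molecules. From B3LYP-D3(BJ)/def2-SVP to ωB97M-V/def2-TZVP this step's barrier goes from 3.7 kcal/mol to 6.2 kcal/mol: by +2.5 kcal/mol. Its class, 308 steps computed alike, has a median of +1.5 kcal/mol for that change, with eight of ten from +0.4 kcal/mol to +2.5 kcal/mol: this step lies at the upper edge of that span. A next step of this class computed alike: its barrier at B3LYP-D3(BJ)/def2-SVP plus the class's median, give or take 1.1 kcal/mol, is what to expect at ωB97M-V/def2-TZVP: it held in eight of ten or more of these steps. For this step too the sum came within the allowance: 5.2 kcal/mol, 1.0 kcal/mol from its barrier at ωB97M-V/def2-TZVP; taken as it is, the barrier at B3LYP-D3(BJ)/def2-SVP misses that at ωB97M-V/def2-TZVP by 2.5 kcal/mol; this step is one of the 308 steps counted.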